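`C[C:5](C)=[N+:9]=[N-:1].C/[CH:8]=[CH:3]\C1CCC1`

The ring in which the bonds change has five atoms, C5, N9, N1, C8 and C3, and a sceptic wants to see them in the drawing before anything else: `C[C:5](C)=[N+:9]=[N-:1].C/[CH:8]=[CH:3]\C1CCC1>>C[C:5]1(C)[N:9]=[N:1][C@@H:8](C)[C@H:3]1C1CCC1`. C5 carries two methyl groups, C8 one methyl group, and C3 a cyclobutyl ring. Two bonds form, C5-C3 and N1-C8. C3-C8 drops to a single bond, and C5-N9 drops to a single bond. As drawn, from left to right, this step is a 1,3-dipolar cycloaddition of a diazo compound to an alkene.

One saddle point stands between these two ends, yet its barrier can be quoted as several numbers. What has to be known before any figure means anything? Which kind of energy is it, and from what zero is it counted? How far apart do the kinds of energy stand, and where does the step end?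

A convention comes first: here the level is ωB97M-V/def2-TZVP//B3LYP-D3(BJ)/def2-SVP in the gas phase, energies are told in electronic energy and a barrier is measured from the separated molecules, save where something else is named. Taken so, the step has a 14.0 kcal/mol barrier at ωB97M-V/def2-TZVP//B3LYP-D3(BJ)/def2-SVP in the gas phase, in electronic energy, above the separated molecules.

Is that figure the whole of it? Zero-point energy is the next term to ask about. With that term the calculation has a 15.3 kcal/mol barrier at ωB97M-V/def2-TZVP//B3LYP-D3(BJ)/def2-SVP in the gas phase, in electronic energy with zero-point energy, above the separated molecules. As a shift, at B3LYP-D3(BJ)/def2-SVP in the gas phase, electronic energy with zero-point energy in place of electronic energy raises the barrier, counted from the separated molecules, by 1.3 kcal/mol.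

The enthalpy of activation is the difference in enthalpy between the saddle point and the starting molecules, with zero-point energy, thermal energy and the pressure-volume term included. For this step that quantity comes out as a 14.5 kcal/mol barrier at ωB97M-V/def2-TZVP//B3LYP-D3(BJ)/def2-SVP in the gas phase, in enthalpy, above the separated molecules. At B3LYP-D3(BJ)/def2-SVP in the gas phase, enthalpy in place of electronic energy moves the barrier, counted from the separated molecules, by 0.5 kcal/mol: the two values count as about the same.

A quoted free energy leaves two questions open: which treatment of the vibrations stands behind it, and which standard state? With harmonic modes the calculation arrives at a 28.8 kcal/mol barrier at ωB97M-V/def2-TZVP//B3LYP-D3(BJ)/def2-SVP in the gas phase, in free energy (harmonic, 1 atm), above the separated molecules. At B3LYP-D3(BJ)/def2-SVP in the gas phase, free energy (harmonic, 1 atm) in place of electronic energy raises the barrier, counted from the separated molecules, by 14.8 kcal/mol.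

What do the low modes do? Treated after Grimme, they bring a 29.0 kcal/mol barrier at ωB97M-V/def2-TZVP//B3LYP-D3(BJ)/def2-SVP in the gas phase, in free energy (low modes after Grimme, 1 atm), above the separated molecules.

And the standard state? The molar choice brings a 26.9 kcal/mol barrier at ωB97M-V/def2-TZVP//B3LYP-D3(BJ)/def2-SVP in the gas phase, in free energy (harmonic, 1 M), above the separated molecules. With the low modes included, the same choice brings a 27.1 kcal/mol barrier at ωB97M-V/def2-TZVP//B3LYP-D3(BJ)/def2-SVP in the gas phase, in free energy (low modes after Grimme, 1 M), above the separated molecules.

Where does the path end, once the saddle point is passed? The step has a reaction energy of -38.7 kcal/mol at ωB97M-V/def2-TZVP//B3LYP-D3(BJ)/def2-SVP in the gas phase, in electronic energy, between the minima at the two ends of the path. The step shows a reaction energy of -29.6 kcal/mol at B3LYP-D3(BJ)/def2-SVP in the gas phase, in electronic energy, between the minima at the two ends of the path.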